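Which of the two ways of bringing these partners together has which barrier, and what sets the two saddle points apart? Let us put the structures up and read them slowly.

On the left of the board we have the furan ring with its two methyl groups, `C[c:3]1o[c:2](C)[cH:9][cH:4]1`, and beside it the nitro-substituted alkene, `O=[N+]([O-])[CH:6]=[CH2:1]`. The five-membered ring holds an oxygen flanked by C3 and C2, each of which bears a methyl group, and the ring is completed by C4 and C9. The alkene has a methylene end, C1, and a carbon that bears the nitro group, C6. We draw the whole change as `C[c:3]1o[c:2](C)[cH:9][cH:4]1.O=[N+]([O-])[CH:6]=[CH2:1]>>C[C@@:3]12O[C@@:2](C)([CH:9]=[CH:4]1)[C@@H:6]([N+](=O)[O-])[CH2:1]2`. Two bonds form: C3-C1 closes at the methylene end, and C2-C6 closes at the nitro-bearing carbon. Inside the ring, C3-C4 drops to a single bond, C9-C2 drops to a single bond, and C4-C9 rises to a double bond. In the alkene, C1-C6 drops to a single bond. At the transition state the reacting atoms form a ring of six atoms.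

Now the fork. Both paths make the very same bonds, and they go by the names endo and exo. The endo path ends at `C[C@]12C=C[C@](C)(O1)[C@@H]([N+](=O)[O-])C2`, the exo path at `C[C@@]12C=C[C@@](C)(O1)[C@@H]([N+](=O)[O-])C2`; the two products differ in the configuration at the bridgeheads relative to the nitro-bearing carbon. What is open, then? How long are the two new bonds at each saddle point? Which of them has come further? How high is each barrier from the common starting point?

We take the endo path and ask about its geometry. The optimised saddle point shows lengths of 1.93 Å for C3-C1 and 2.39 Å for C2-C6 at the endo transition state. Before we speak of progress we fix our terms: the bond orders are of Wiberg's kind, in the IAO basis, at B3LYP-D3(BJ)/def2-SVP. On that measure, at the endo transition state, C2-C6 is less advanced than C3-C1, and on average the two forming bonds stand at 42% of their change in bond order at the endo transition state.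

We turn to the exo path with the same questions. Its saddle point has lengths of 1.85 Å for C3-C1 and 2.54 Å for C2-C6 at the exo transition state. As for the two new bonds, C3-C1 is further along than C2-C6 at the exo transition state, and on average the two forming bonds stand at 43% of their change in bond order at the exo transition state.

Now we need energies, and a convention for them: what follows is electronic energy at ωB97M-V/def2-TZVP on geometries from B3LYP-D3(BJ)/def2-SVP in the gas phase wherever nothing else is named, with each barrier counted from the separated molecules. In the calculation, from the endo path to the exo path the barrier in electronic energy above the separated molecules at ωB97M-V/def2-TZVP//B3LYP-D3(BJ)/def2-SVP in the gas phase goes up by 1.9 kcal/mol, from 12.3 kcal/mol to 14.2 kcal/mol. On these numbers, the endo path is favoured over the exo path, of the paths computed. For the products, the reaction energy in electronic energy between the separate, relaxed molecules of the two sides at ωB97M-V/def2-TZVP//B3LYP-D3(BJ)/def2-SVP in the gas phase on the endo path, -18.5 kcal/mol, and that on the exo path, -18.0 kcal/mol, are about the same.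

What distinguishes the two transition states? We go one question at a time. Where along the path do they lie? By the computed bond orders, the transition state is central in both paths. Does the mean progress differ? Side by side, the mean share of their change in bond order that the two forming bonds have made at the endo transition state, 42%, and that at the exo transition state, 43%, are about the same. How evenly do the bonds change? Here the synchronicity at the exo transition state, 0.53, is smaller than that at the endo transition state, 0.65. For the bond at the methylene end, C3-C1 at the endo transition state, 1.93 Å, is longer than that bond at the exo transition state, 1.85 Å. For the bond at the nitro-bearing carbon, C2-C6 at the endo transition state, 2.39 Å, is shorter than that bond at the exo transition state, 2.54 Å.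

We may also look at the geometry's own level, where the barrier in electronic energy above the separated molecules at B3LYP-D3(BJ)/def2-SVP in the gas phase on the exo path, 8.9 kcal/mol, is higher than that on the endo path, 7.7 kcal/mol.

And the length of the bond at the nitro-bearing carbon, beside the barrier?

In this pair the lower barrier in electronic energy above the separated molecules at ωB97M-V/def2-TZVP//B3LYP-D3(BJ)/def2-SVP in the gas phase goes with the shorter C2-C6 distance at the transition state.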